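What does the barrier for this addition come to, and how much of that number depends on the level of theory?

Let us start from the drawn reaction: `C1COC(/[CH:3]=[S+:2]/[O-:6])O1.C[C:8]#[C:9]Br>>C[C:8]1=[C:9](Br)[C@@H:3](C2OCCO2)[S:2][O:6]1`. On the left, C3 carries one hydrogen and a carbon that stands between two oxygens, and those three atoms belong to a saturated ring of five atoms. C3 is double-bonded to S2, which carries a formal positive charge, and S2 holds O6, which carries a formal negative charge. In the other molecule, C8 and C9 are the two ends of a triple bond; C8 bears a methyl group and C9 bears a bromine atom. On the right, C3-C9 and O6-C8 are new bonds, and C3-S2 drops to a single bond. C8-C9 stands as a double bond, with the methyl group and the bromine atom still in place. C3, S2, O6, C8 and C9 now make up a ring of five atoms.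

As drawn, from left to right, this step is a 1,3-dipolar cycloaddition of a sulfine (a thiocarbonyl oxide) to an alkyne.

At the saddle point of this step, the reacting atoms form a ring of five atoms. That saddle point and the minima on both sides were optimised at B3LYP-D3(BJ)/def2-SVP, and those geometries were then kept: M06-2X/def2-TZVP and ωB97X-D/def2-TZVP are single points on them. Three questions stand open. Which way does the barrier shift at each of the two other levels, and by how much? How high is the barrier at each of the three? And what does the reaction energy come to at each?

What follows is electronic energy at B3LYP-D3(BJ)/def2-SVP in the gas phase wherever nothing else is named, with each barrier counted from the separated molecules.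

Take the shifts one level at a time, in the order of the names above. Set against B3LYP-D3(BJ)/def2-SVP, M06-2X/def2-TZVP//B3LYP-D3(BJ)/def2-SVP raises the barrier, counted from the separated molecules, by 11.7 kcal/mol, both in electronic energy in the gas phase. Next in turn, set against B3LYP-D3(BJ)/def2-SVP, ωB97X-D/def2-TZVP//B3LYP-D3(BJ)/def2-SVP raises the barrier, counted from the separated molecules, by 13.5 kcal/mol, both in electronic energy in the gas phase.

With the shifts in hand, the barriers themselves can be set down. On the geometries optimised at B3LYP-D3(BJ)/def2-SVP, the saddle point's and those of the minima on both sides, the barrier in electronic energy above the separated molecules in the gas phase comes to 9.9 kcal/mol at B3LYP-D3(BJ)/def2-SVP, 21.6 kcal/mol at M06-2X/def2-TZVP and 23.4 kcal/mol at ωB97X-D/def2-TZVP.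

Now the two ends of the step, the separated molecules on the left and the product on the right. The step from `[O-]/[S+]=C/C1OCCO1` and `CC#CBr` to `CC1=C(Br)[C@@H](C2OCCO2)SO1` carries a reaction energy in electronic energy between the separate, relaxed molecules of the two sides at B3LYP-D3(BJ)/def2-SVP in the gas phase that comes to -74.3 kcal/mol. Taking the levels in the order used for the barriers, the calculation next has a reaction energy in electronic energy between the separate, relaxed molecules of the two sides at M06-2X/def2-TZVP//B3LYP-D3(BJ)/def2-SVP in the gas phase that comes to -60.9 kcal/mol. The third of the levels gives a reaction energy in electronic energy between the separate, relaxed molecules of the two sides at ωB97X-D/def2-TZVP//B3LYP-D3(BJ)/def2-SVP in the gas phase that comes to -58.8 kcal/mol.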